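The forecaster thought first of charge on seeing this reaction: `c1cccc([C@@H]2C(OC(=O)N)=C([C@H]([N:4]2CCC[CH2:5][Br:9])c2ccccc2)OC(N)=O)c1>>C(N)(OC1[C@H]([N+:4]2([CH2:5]CCC2)[C@@H](C=1OC(N)=O)c1ccccc1)c1ccccc1)=O.[Br-:9]`.

Read left to right, the step is a cyclisation in which an amine drives out bromide from its own chain.

What should this closure cost? The forecaster reasoned that two neutral groups would become a cation and an anion. It argued that such a separation of charge would be costly in the gas phase. The forecaster thought the five-membered closure favourable in entropy, since few rotors would be frozen. The tether should bend the alignment of nitrogen, carbon and bromine somewhat away from linear, and that bend was expected to be tolerated.

What about the surroundings of N4? The phenyl groups on the two flanking benzylic carbons should get in the way of the approach. Their inductive pull should also lower the nucleophilicity of N4 slightly, and both effects were expected to raise the barrier. The forecaster reasoned that polarisable phenyl rings nearby might give the departing bromide some stabilisation. The developing ammonium should stay close to the bromide, and strong attraction should hold that ion pair together. The forecaster weighed these effects and concluded with one figure for the barrier.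

How far should the two bonds reach? The forecaster pictured a late, strongly polar transition state. The carbon-bromine bond should be well stretched there, with bromide character in the leaving atom. The forming nitrogen-carbon bond should be fairly short, in a product-like geometry.

Now the calculation takes over. Behind both energies and geometries stands a neural network potential, OrbMol v2. Numbers mean gas-phase free energy (Grimme's treatment of low modes, at 298 K and 1 atm), measured from the path's first minimum.

How high is the climb? The computation returns a barrier of 29.1 kcal/mol. The blind guess of 25.0 kcal/mol for the barrier lies 4.1 kcal/mol under the calculated value. Beside it stands a 3.1 kcal/mol reaction energy, from the first minimum to the last, where the products lie together as an ion pair. A single starting conformer lies behind the barrier.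

How far have the two bonds changed at the saddle point? Bond orders are Wiberg's, computed with GFN2-xTB. The picture there carries N4-C5 with a bond order of 0.36 at the transition state and C5-Br9 with a bond order of 0.53.

The lengths remain. The new bond appears with N4-C5 of length 1.52 Å in the path's last minimum and N4-C5 measuring 1.98 Å in the transition state. The guess of 2.03 Å for N4-C5 is 0.05 Å longer than the calculated value.

The breaking bond appears with C5-Br9 of length 1.95 Å in the path's first minimum and C5-Br9 measuring 2.51 Å at the saddle. The forecast of 2.55 Å for C5-Br9 is 0.04 Å longer than the calculated value. The potential approximates ωB97M-V/def2-TZVPD. The reaction energy is uphill only because nothing solvates the ions in the gas phase: in a polar solvent such a ring closure runs downhill, to the ammonium salt.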